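One step to solve: `CC(C)c1cc[c:4]([N+:3]#[C-:8])cc1>>CC(C)c1cc[c:4]([C:8]#[N:3])cc1`. The forecaster pictured the cyanide fragment sliding sideways across the ring carbon C4.

As drawn, from left to right, this step is a rearrangement of an isocyanide to a nitrile.

I read the drawn structures next and commit to what they show. The ring has six carbons. An isopropyl group stands para to the reacting carbon C4. On the left, N3 sits between C4 and C8, joined to C8 by a triple bond. N3 bears the formal plus charge and C8 the formal minus charge. On the right, C8 sits between C4 and N3, and neither atom bears a formal charge. C4-C8 forms and C4-N3 breaks. So the group turns end for end on C4.

Now the forecaster's road to a barrier. The forecaster reasoned that the triple bond would have to bend and that a strong carbon-nitrogen single bond would have to stretch before the new bond was well formed. It thought that cost would set the height of the barrier. The forecaster expected some relief at the ring, since the trigonal C4 could let the moving fragment interact with the pi system. It reasoned that the isopropyl group should steady a partial positive charge on the ring and should ease the barrier a little more.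

The geometry came next in that reasoning. The forecaster expected both changing bonds to be stretched beyond normal single bonds. It expected them to be of comparable length, since the fragment should sit roughly symmetrically over C4. The forecaster concluded that a geometry so nearly symmetric would make the saddle point central.

I set those guesses aside and turn to the calculation. Barriers are counted from the reactant at its lowest located minimum; unless something else is named they are given in electronic energy with zero-point energy, in the gas phase, at PBE0-D3(BJ)/def2-TZVP//B3LYP-D3(BJ)/def2-SVP.

I begin with the two ends of the step, which are separated by a reaction energy of -21.1 kcal/mol in electronic energy with zero-point energy between the separate, relaxed molecules of the two sides at PBE0-D3(BJ)/def2-TZVP//B3LYP-D3(BJ)/def2-SVP in the gas phase.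

Then the climb. The calculation gives a barrier of 36.1 kcal/mol in electronic energy with zero-point energy above the reactant at its lowest located minimum at PBE0-D3(BJ)/def2-TZVP//B3LYP-D3(BJ)/def2-SVP in the gas phase. The blind forecast of 38.0 kcal/mol for the barrier in electronic energy with zero-point energy above the reactant at its lowest located minimum at PBE0-D3(BJ)/def2-TZVP//B3LYP-D3(BJ)/def2-SVP in the gas phase was 1.9 kcal/mol too high, which counts as a hit.

Now the breaking bond. The starting structure has a C4-N3 distance of 1.38 Å at the reactant end of the path. The optimised saddle point has a C4-N3 distance of 1.79 Å at the transition state. The forecast of 1.85 Å for C4-N3 was 0.06 Å too long, which counts as a hit.

Now the new bond. The saddle point holds a C4-C8 distance of 1.63 Å. The forecast of 1.90 Å for C4-C8 was 0.27 Å too long. Going on along the path, I arrive at a C4-C8 distance of 1.43 Å at the product end of the path.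

How far have the bonds come at the saddle point? Bond orders are Wiberg bond orders in the IAO basis and charges are IAO charges, at B3LYP-D3(BJ)/def2-SVP. The calculation has a C4-C8 bond order of 0.70 at the transition state and a C4-N3 bond order of 0.44. C4-C8 has made 63% of its change in bond order, and C4-N3 has made 60% of its change in bond order. The two forming and breaking bonds have made 61% of their change in bond order on average. Along the path the bonds change in one stage.

Where along the path does the saddle point lie? The blind forecast that the transition state would be central does not hold: this is a late transition state.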